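`CC(=O)[C@:2](C)([CH3:9])[N+:8](C)(C)[O-:7]`

H9-O7 has to form. H9-C9 and C2-N8 have to break. The named atoms stand in `CC(=O)[C@:2](C)([CH3:9])[N+:8](C)(C)[O-:7]>>CC(=O)[C:2](C)=[CH2:9].C[N:8](C)[OH:7]`. The step drawn here, read from left to right, is a Cope elimination.

Start with the one reactant, `CC(=O)[C:2](C)([CH3:9])[N+:8](C)(C)[O-:7]`: an amine oxide. N8 carries a formal plus charge and has four partners: two methyl groups, O7 and C2. O7 carries the formal minus charge and is bonded to N8 alone. Note for later: the two formal charges sit on neighbouring atoms, so the molecule is neutral overall.

C2 is the carbon on the nitrogen. Besides N8 it bears an acetyl group, a plain methyl group and a second methyl carbon, C9. That C9 is the one to watch: it carries three hydrogens, H9 among them, and its one heavy neighbour is C2.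

The changes, then. H9-C9 breaks and H9-O7 forms, so H9 ends up on the oxygen of the same molecule. C2-N8 breaks, and C9-C2 rises to a double bond. The acetyl group stands on C2 but none of its bonds is on the list of changes.

Two molecules come out. One is `[CH2:9]=[C:2](C)C(C)=O`, whose new feature is the C9-C2 double bond: C9 is now a methylene end, and C2 keeps its acetyl and methyl groups, which puts the new double bond right next to the ketone carbonyl. The other is `C[N:8](C)[OH:7]`, with the new H9-O7 bond: N8 is a neutral amine nitrogen and O7 a hydroxyl oxygen, and the formal charges are gone.

Electronic energies in the gas phase, barriers from the reactant at its lowest located minimum; both levels on geometries from B3LYP-D3(BJ)/def2-SVP. At B3LYP-D3(BJ)/def2-SVP this step's barrier is 11.7 kcal/mol, at B3LYP-D3(BJ)/def2-TZVP 13.4 kcal/mol: a move by +1.7 kcal/mol. The 58 steps of its class computed alike show +2.9 kcal/mol in the median for that change, eight of ten between +1.7 kcal/mol and +3.7 kcal/mol: this step lies at the lower edge of that span. For a next step of this class computed alike: add the class's median to the barrier at B3LYP-D3(BJ)/def2-SVP and allow for 1.2 kcal/mol: so near the sum came to the barrier at B3LYP-D3(BJ)/def2-TZVP in eight of ten or more of these steps. On this step itself 11.7 kcal/mol with the median added gives 14.6 kcal/mol, 1.2 kcal/mol from the 13.4 kcal/mol at B3LYP-D3(BJ)/def2-TZVP: within that allowance. B3LYP-D3(BJ)/def2-TZVP puts this step's barrier too low: on the same geometries ωB97M-V/def2-TZVP gives 23.7 kcal/mol.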